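On seeing the structures, the forecaster thought of a ring of four atoms in which every bond change would have to take place. The reactant is `CC(O)[NH:9][C:1](=O)[CH:4]=O`, and the products are `CC(O)[N:9]=[C:1]=O` and `O=[CH2:4]`. Read off the drawings, N9 carries H9 and is bonded to C1, and C1 is bonded to the aldehyde carbon C4. Between the two drawings C4-H9 forms, N9-H9 breaks and C1-C4 breaks. The reacting atoms N9, C1, C4 and H9 make up the ring.

What would have to be known to put a height on the barrier? The forecaster reasoned that so tight a ring would force poor overlap for the hydrogen transfer, since the hydrogen would have to move almost sideways over the carbon-carbon bond being broken. It reasoned that delivery of the hydrogen to a carbon and not to an oxygen would make the transition state less favourable again. The forecaster judged that the oxygen on C1 and two closed-shell products would do little to help. A large barrier was what it expected.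

What of the geometry? The forecaster expected C1-C4 to be stretched but not broken at the saddle point, because it thought the heavy atoms would separate later than the hydrogen moves. It expected C4-H9 to be well advanced in forming. The forecaster argued that an advanced hydrogen transfer beside a partly done carbon-carbon cleavage should give a central transition state.

Now the calculation, and the distances come before anything else. How long are the three bonds of the ring at the saddle point? The calculation gives C4-H9 at 1.45 Å and N9-H9 at 1.32 Å and C1-C4 at 2.06 Å at the transition state.

Distances alone do not say how much of each bond is there, and for that a definition is needed: by bond order is meant the Wiberg bond order in the IAO basis, by charge the IAO charge, at B3LYP-D3(BJ)/def2-SVP on the data set's geometries. The calculation gives C4-H9 with a bond order of 0.33 at the transition state, N9-H9 with a bond order of 0.37 and C1-C4 with a bond order of 0.32. The fourth bond of the ring appears as N9-C1 with a bond order of 1.53. How far has each bond come? For the bond that forms, C4-H9 has made 36% of its change in bond order. For the two that break, N9-H9 has made 58% of its change in bond order, and C1-C4 has made 66% of its change in bond order. Set against the new bond, N9-H9 is further along than C4-H9 at the transition state, and at the transition state, C4-H9 is less advanced than C1-C4. By these bond orders, the forecaster's guess that the heavy atoms would separate later than the hydrogen moves does not hold. For the ring as a whole, the three forming and breaking bonds have made 53% of their change in bond order on average at the transition state, and the calculation gives a synchronicity of 0.84 at the transition state.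

Where does the charge sit in the ring? The calculation gives H9 with a charge of 0.28 e at the transition state and N9 with a charge of -0.40 e. The two carbons appear as C1 with a charge of 0.46 e and C4 with a charge of 0.04 e.

Only now the energies, and a convention has to be fixed for them: energies are given in electronic energy at B3LYP-D3/TZVP in the gas phase, unless something else is named, and a barrier is counted from the reactant as the data set optimised it on its own. The RGD1 data set gives the energies, at B3LYP-D3/TZVP; ours, on the set's geometries, are the bond orders and charges, at B3LYP-D3(BJ)/def2-SVP; the set assigned the saddle point to this reaction with a trained classifier, and it reports no path followed from it at a DFT level. How high is the saddle point? The calculation gives an 85.8 kcal/mol barrier in electronic energy at B3LYP-D3/TZVP in the gas phase (above the reactant as the data set optimised it on its own). What separates the two sides? The calculation gives a reaction energy in electronic energy at B3LYP-D3/TZVP in the gas phase (between the molecules of the two sides, each as the data set optimised it on its own) that comes to 20.4 kcal/mol. For the back reaction it gives a reverse barrier of 65.4 kcal/mol in electronic energy at B3LYP-D3/TZVP in the gas phase (above the separate products, each as the data set optimised it on its own).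

There remain the verdicts, item by item. On the height: the blind forecast of 60.0 kcal/mol for the barrier in electronic energy at B3LYP-D3/TZVP in the gas phase (above the reactant as the data set optimised it on its own) lies 25.8 kcal/mol under the calculated value. On the new bond to hydrogen: the blind forecast of 1.35 Å for C4-H9 at the transition state is 0.10 Å shorter than the calculated value and counts as a hit. On the carbon-carbon bond: the forecast of 2.00 Å for C1-C4 is 0.06 Å shorter than the calculated value and counts as a hit. On the look of the saddle point: the blind forecast that the transition state would be central holds: the transition state is central.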